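Student: What happens at the reacting atoms in this step?

Tutor: Begin with what is drawn, `C[C:1](C)=[N+:4](c1cccc(Cl)c1)[BH3-:5]>>C[CH:1](C)[N:4](c1cccc(Cl)c1)[BH2:5]`, and with the neighbours of the reacting atoms. C1 carries two methyl groups and a double bond to N4. N4 carries a phenyl ring with a chlorine meta to the nitrogen, and it is bonded to B5. B5 carries three hydrogens, and H5 is one of them. In the reactant, N4 has a formal positive charge and B5 a formal negative charge. The step drawn here, read from left to right, is a hydride shift from boron to carbon in the Lewis adduct of a borane and an imine. The step starts from the Lewis adduct of the borane and the imine, and the B-N bond stays; the saddle point and the path are computed here for that adduct alone, in the gas phase.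

Now take the change atom by atom. H5 passes from B5 to C1: H5-C1 forms and B5-H5 breaks. C1-N4 drops to a single bond. In the product, `[BH2:5][N:4](c1cccc(Cl)c1)[CH:1](C)C`, C1 and its two methyl groups make up an isopropyl group on N4. B5 has two hydrogens there, and the drawing puts no formal charge on N4 or on B5.

All barriers rest on electronic energies from B3LYP-D3(BJ)/def2-SVP; no structure was relaxed in a solvent model: each such model acts on the gas-phase geometries as they are; the zero of every barrier is the reactant at its lowest located minimum. From the gas phase to a conductor-like polarizable continuum model of toluene this step's barrier goes from 25.2 kcal/mol to 26.8 kcal/mol: a change of +1.6 kcal/mol. Taking the 108 counted steps of the class together, the median of the shifts is +1.4 kcal/mol, and +1.0 kcal/mol to +1.8 kcal/mol is the span of eight in ten; this step is one of the counted; it lies within that span. For a further step that belongs to this class, the barrier in the conductor-like model of toluene is estimated as the one in the gas phase plus 1.4 kcal/mol, plus or minus 0.4 kcal/mol, the farthest that the span runs from its median; the margin takes up the spread of the shift: how near a continuum model comes to a real solvent is another matter. For the step at hand, 25.2 kcal/mol plus 1.4 kcal/mol gives 26.6 kcal/mol; the calculation in the conductor-like model of toluene gives 26.8 kcal/mol; the two lie 0.2 kcal/mol apart, inside the margin; without the 1.4 kcal/mol of the rule the gap is 1.6 kcal/mol.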